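How high is the barrier when this alcohol takes up the acetyl group, and where does the proton sit at the saddle point?

Let us begin with the drawn structures: `[C@H](O)([C@H](C[C@@]1([C@H]2[C@@H]3CC[C@H](C)[C@@]43C(=C[C@@]2(C)CC1)[C@@H](C)CC4)C)[OH:5])[C@@]1(OC1)C.c1cc(N(C)C)cc[n+:1]1[C:3](=O)C.[C:6]([O-:4])(C(C)C)=O>>[C@@]1(C[C@H]([O:5][C:3](=O)C)[C@@H]([C@]2(C)OC2)O)(C)[C@H]2[C@H]3[C@]4([C@@H](C)CC3)C(=C[C@@]2(C)CC1)[C@H](CC4)C.O=[C:6]([OH:4])C(C)C.c1[n:1]ccc(c1)N(C)C`

Take the left side one partner at a time. In the substrate, O5 is a hydroxyl oxygen carrying H5, and its carbon stands next to a second alcohol carbon that bears an epoxide ring. In the acetyl dimethylaminopyridinium, the acetyl carbon C3 sits on the ring nitrogen N1, and that nitrogen carries the positive charge. The isobutyrate carries its negative charge on O4, which is bonded to C6. On the right, O5 carries the acetyl group, O4 carries the former H5, and N1 is a neutral ring nitrogen. So O5-C3 forms, H5-O4 forms, C3-N1 breaks and O5-H5 breaks.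

The change drawn is an acyl transfer from an acyl pyridinium ion to an alcohol, with a carboxylate taking the proton.

Now, what could one say from the drawing alone? The forecaster was shown the structures, the bonds that change, the method and what was asked, and no number. The forecaster reasoned that the acyl pyridinium would be a very strong electrophile. It thought the dimethylamino group would temper this somewhat. The forecaster assumed that the bare carboxylate would be a strong base in the gas phase. The forecaster inferred from these points how high the barrier should be. It expected some added cost from the substituents on the alcohol carbon.

For the proton, the forecaster reasoned that an alcohol would be much less acidic than a carboxylic acid in the gas phase. It expected the growing bond to C3 to make O5 far more acidic. It thought the nucleophile would need alkoxide character to attack. The proton should therefore be in flight at the transition state and past the midpoint toward the carboxylate, with O5-H5 stretched and H5-O4 the shorter of the two.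

With that in mind, we can turn to the calculation.

Behind both geometries and energies stands OrbMol v2, a neural network potential. The potential approximates ωB97M-V with def2-TZVPD. Each electronic energy includes a correction from a small network trained on similar steps at the potential's target DFT level.

The measure is gas-phase electronic energy, from the minimum on the reactant side; at the reactant end the molecules lie together as one complex.

So how high is the climb? The calculation arrives at an 8.9 kcal/mol barrier. The barrier is counted from one arrangement and conformer of the partners, and a lower one is not ruled out.

The blind forecast of 13.0 kcal/mol for the barrier turned out 4.1 kcal/mol too high.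

For the whole step, the calculation returns a -16.0 kcal/mol reaction energy, from one end of the path to the other, the products staying together as one complex.

Next, look at the geometry around the acetyl carbon. The product has O5-C3 measuring 1.37 Å at the end of the path, and the saddle point has O5-C3 measuring 1.86 Å in the transition structure. On the pyridine side we find C3-N1 measuring 1.47 Å at the path's start, then C3-N1 measuring 1.55 Å at the transition state.

For how far each bond has changed, GFN2-xTB gave the Wiberg bond orders. The saddle point has an O5-C3 bond order of 0.38 in the transition structure and a C3-N1 bond order of 0.78. Around the proton it has an O5-H5 bond order of 0.41 and an H5-O4 bond order of 0.40. In the carboxylate, the same structure shows a C6-O4 bond order of 1.32.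

Now for the proton's distances, which you asked about. The hydroxyl bond shows O5-H5 of length 1.00 Å in the path's first minimum, then O5-H5 measuring 1.19 Å at the saddle point.

The guess of 1.30 Å for O5-H5 ended up 0.11 Å too long.

On the carboxylate side, the product has H5-O4 measuring 0.98 Å at the product end of the path, and the saddle point has H5-O4 of length 1.23 Å at the transition state.

As for that distance, the forecast of 1.14 Å for H5-O4 proved 0.09 Å too short. Zero-point energy is left out of the electronic energies, and a hydrogen moves in this step. At the end of this path the pyridine has left the carbon; a shallow tetrahedral adduct on the way is not ruled out at the reference level.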